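As drawn, `CC(=O)[N-:1][N+:4](C)=[CH2:8]` carries an acetyl group on the anionic nitrogen N1, a methyl group on the cationic nitrogen N4, and an unsubstituted methylene end, C8. Its partner `CO[C:7]#[CH:6]` is an alkyne with a methoxy group on C7 and a hydrogen atom on C6. In the product `CO[C:7]1=[CH:6][CH2:8][N:4](C)[N:1]1C(C)=O` the new bond C8-C6 forms and the new bond N1-C7 forms, so a five-membered ring closes with the methoxy carbon next to the acylated nitrogen. C8-N4 drops to a single bond, and C6-C7 drops to a double bond. One saddle point connects the two sides. How high does it lie, and with respect to what? Which kind of energy is quoted, and how does the figure depend on that choice?

A convention comes first: energies are given in electronic energy at ωB97M-V/def2-TZVP//B3LYP-D3(BJ)/def2-SVP in the gas phase, unless something else is named, and a barrier is counted from the separated molecules. On that footing the cycloaddition has a barrier in electronic energy above the separated molecules at ωB97M-V/def2-TZVP//B3LYP-D3(BJ)/def2-SVP in the gas phase that comes to 10.1 kcal/mol.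

The kind of energy can now be varied one item at a time. With the vibrational ground state included, the same saddle point shows a barrier in electronic energy with zero-point energy above the separated molecules at ωB97M-V/def2-TZVP//B3LYP-D3(BJ)/def2-SVP in the gas phase that comes to 11.1 kcal/mol. The thermal terms then lead to a barrier in enthalpy above the separated molecules at ωB97M-V/def2-TZVP//B3LYP-D3(BJ)/def2-SVP in the gas phase that comes to 10.6 kcal/mol. The next item is the free energy, where the calculation gives a barrier in free energy (harmonic, 1 atm) above the separated molecules at ωB97M-V/def2-TZVP//B3LYP-D3(BJ)/def2-SVP in the gas phase that comes to 23.8 kcal/mol. As for the size of this change on the geometry level itself, going from electronic energy to free energy (harmonic, 1 atm) at B3LYP-D3(BJ)/def2-SVP in the gas phase raises the barrier, counted from the separated molecules, by 13.7 kcal/mol.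

Soft vibrations are the delicate part of any such free energy. In the treatment after Grimme, the entropy of each vibration is interpolated between that of a harmonic oscillator and that of a free rotor, leaning toward the rotor as the vibration gets softer, while zero-point energy and enthalpy remain harmonic. Treated in this way, the step has a barrier in free energy (low modes after Grimme, 1 atm) above the separated molecules at ωB97M-V/def2-TZVP//B3LYP-D3(BJ)/def2-SVP in the gas phase that comes to 24.1 kcal/mol. Changing the standard state as well yields a barrier in free energy (low modes after Grimme, 1 M) above the separated molecules at ωB97M-V/def2-TZVP//B3LYP-D3(BJ)/def2-SVP in the gas phase that comes to 22.2 kcal/mol.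

What remains is the starting point of the count. The two molecules form a complex on the way to the saddle point, and this complex is a legitimate zero of its own. Counted from it, the computed value is a barrier in electronic energy above the complex of the two partners at ωB97M-V/def2-TZVP//B3LYP-D3(BJ)/def2-SVP in the gas phase that comes to 12.3 kcal/mol. The free energy from the same zero appears as a barrier in free energy (low modes after Grimme, 1 M) above the complex of the two partners at ωB97M-V/def2-TZVP//B3LYP-D3(BJ)/def2-SVP in the gas phase that comes to 14.5 kcal/mol. On the distance between the two zeros, counted from the complex of the two partners the barrier in electronic energy at B3LYP-D3(BJ)/def2-SVP in the gas phase is 3.9 kcal/mol higher than counted from the separated molecules. One caution: in a basis of this size each partner borrows the other's basis functions once the two are close, which lowers the complex and the transition state by a few kcal/mol against the separated molecules (basis-set superposition).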